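Given that partner A is `[CH2:4]=[CH:6]/[CH:9]=[CH:7]/C(F)(F)F`, which bears C4, C6, C7 and C9, and partner B is `O=C1C=CC(=O)[C:1](Cl)=[CH:3]1`, which bears C1 and C3, how high is the barrier to joining the two, and what does the transition state look like?

Seeing these structures, the forecaster thought the electronic match would be mediocre. It reasoned that partner B should be strongly electron-poor, with the chlorine on C1 sharpening that further. The forecaster reasoned that the trifluoromethyl group on C7 would pull electron density out of partner A. It thought that partner A would be a reluctant partner with no donor to compensate. The forecaster concluded that this reluctance would push the barrier up and that the activation of partner B would hold it down. For the new bonds, the forecaster looked at the substitution of the reacting carbons. It reasoned that C1, carrying chlorine and a carbonyl carbon, would make a crowd-free approach of the bare methylene C4 harder, and that C4-C1 should be the longer bond. The forecaster judged that the trifluoromethyl group on C7 and the plain methine at C3 would partly cancel each other. It concluded that C7-C3 should be the shorter bond. The forecaster reasoned that the deactivated partner A and the long bonds would place the transition state near the middle of the path.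

The structures as drawn fix the bookkeeping. C4-C1 and C7-C3 form, C6-C9 rises to a double bond, and C4-C6, C9-C7 and C1-C3 each drop to a single bond. The new six-membered ring shares C1 and C3 with the six-membered ring of partner B.

Turning to the calculation, energies are given in electronic energy at ωB97M-V/def2-TZVP//B3LYP-D3(BJ)/def2-SVP in the gas phase, unless something else is named, and a barrier is counted from the separated molecules. The search locates a saddle point with a single imaginary frequency of 444i cm-1, and the path runs in one stage. The reacting atoms form a ring of six atoms there, in the endo arrangement.

Between the frontier orbitals of the two partners, the gap from the HOMO of partner B to the LUMO of partner A at B3LYP-D3(BJ)/def2-SVP, 6.0 eV, is larger than the gap from the HOMO of partner A to the LUMO of partner B at B3LYP-D3(BJ)/def2-SVP, 3.3 eV. Reaching the saddle point has its price, and the electronic distortion energy of partner B at B3LYP-D3(BJ)/def2-SVP in the gas phase, 12.8 kcal/mol, is smaller than that of partner A, 22.6 kcal/mol. The 22.6 kcal/mol of electronic energy to distort partner A, the 12.8 kcal/mol of electronic energy to distort partner B and the electronic interaction energy of -25.4 kcal/mol between them add up to the barrier of 10.0 kcal/mol in electronic energy above the separated molecules at B3LYP-D3(BJ)/def2-SVP in the gas phase. The step then has to clear a 17.9 kcal/mol barrier in electronic energy above the separated molecules at ωB97M-V/def2-TZVP//B3LYP-D3(BJ)/def2-SVP in the gas phase. The blind forecast of 20.0 kcal/mol for the barrier in electronic energy above the separated molecules at ωB97M-V/def2-TZVP//B3LYP-D3(BJ)/def2-SVP in the gas phase lies 2.1 kcal/mol over the calculated value. Beyond the saddle point lies a reaction energy of -41.9 kcal/mol in electronic energy between the separate, relaxed molecules of the two sides at ωB97M-V/def2-TZVP//B3LYP-D3(BJ)/def2-SVP in the gas phase.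

Now the new bonds. The optimised structure has C4-C1 at 2.29 Å at the transition state. The forecast of 2.38 Å for C4-C1 is 0.09 Å longer than the calculated value and counts as a hit. The second new bond appears as C7-C3 at 2.15 Å. The forecast of 2.16 Å for C7-C3 is 0.01 Å longer than the calculated value and counts as a hit. The finished ring has C4-C1 at 1.54 Å at the product end of the path and C7-C3 at 1.54 Å.

That leaves the look of the transition state. For this question, by bond order is meant the Wiberg bond order in the IAO basis, by charge the IAO charge, at B3LYP-D3(BJ)/def2-SVP. Among the new bonds, the bond order of C4-C1 at the transition state, 0.33, is smaller than that of C7-C3, 0.41. Within partner A the saddle point has C6-C9 with a bond order of 1.41 at the transition state, C4-C6 with a bond order of 1.49 and C9-C7 with a bond order of 1.40. Partner B contributes C1-C3 with a bond order of 1.37. The same structure carries a synchronicity of 0.89 at the transition state. The two forming bonds have made 37% of their change in bond order on average at the transition state. The blind forecast that the transition state would be central does not hold: the transition state is early.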